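`n1[cH:2][c:9]([n:3](n1)[CH3:1])-[c:10]1[cH:6]c(F)cc[c:4]1[O:5]c1c(Cl)cc(S(=O)(Nc2cscn2)=O)c(F)c1`

Start with who sits beside the bond C9-C10, the link between the five-membered triazole ring and the fluorinated benzene ring: `n1[cH:2][c:9]([n:3](n1)[CH3:1])-[c:10]1[cH:6]c(F)cc[c:4]1[O:5]c1c(Cl)cc(S(=O)(Nc2cscn2)=O)c(F)c1`. Next to the axis, C4 bears an ether oxygen, C6 bears a hydrogen, N3 bears a methyl group and C2 bears a hydrogen. The benzene ring also holds a fluorine beside C6, and the aryl group on O5 runs out to a chlorine and a sulfonyl group whose nitrogen carries a thiazole ring. The drawing serves for both ends, with every bond kept. What happens here is a biaryl-type turn through the plane. Going through the plane brings N3 past C6 and C2 past C4. Behind energies and structures stands OrbMol v2 (a neural network potential). These notes set the forecast down first, then the calculation.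

The forecaster saw this flat form, with the N3 methyl against H6 and H2 near O5, as the kinder pairing, each bulky group facing a small one. The forecaster took the methyl against H6 as the main cost, with the methyl bending away in the plane, and thought the splayed outer bonds of the five-membered ring eased that contact. The H2 side looked cheap, as the polarised triazole hydrogen might even gain a weak attraction to the ether oxygen, and the aryl group on O5 could swing away. Regained conjugation between the rings was taken to offset a little of the strain, while the fluorine beside C6 buttressed H6 only slightly. All this pointed the forecaster to a modest barrier. For the start, the methyl and the ether group were judged to hold the rings well twisted, though short of perpendicular, as conjugation still favoured some tilt.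

Now the calculation, geometry first and energy after. A second flat form, N3 beside C4, was left out. The twist of one ring against the other goes from about 45° at the outset to 0° at the top and to about 55° at the finish. The guess for the twist at the start, 60°, lay about 15° too wide. The potential imitates ωB97M-V in def2-TZVPD. The dihedral angle N3-C9-C10-C4 is 180° at the top. Where N3 passes C6, H1···H6 closes to 2.10 Å at the top, and where C2 passes C4, H2···O5 closes to 2.25 Å at the top. C9-C10 stays at 1.47 Å throughout, and the angle C9-C10-C6 goes from 121° through 123° at the top to 121°. The scale is gas-phase electronic energy, from the starting minimum. The turn costs a 3.2 kcal/mol barrier. The path started from one starting conformer. The forecast of 5.5 kcal/mol for the barrier ended up 2.3 kcal/mol too high. The end minus the start is 0.0 kcal/mol, too little to call one the lower.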